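In `CC(C)C[C:9]1=[CH:8][CH2:2][S:6][CH:1]=[CH:3]1>>CC(C)C/[C:9]([CH:8]=[CH2:2])=[CH:3]/[CH:1]=[S:6]`, the bond to be broken is S6-C2, and the bonds to be made are three double bonds between atoms that are already joined: S6-C1, C2-C8 and C9-C3. As drawn, from left to right, this step is a six-electron ring opening of a 2H-thiopyran, in which the bond from sulfur to the saturated ring carbon breaks, to an open-chain thiocarbonyl compound with a cis middle double bond. The reactant is a six-membered ring of five carbons and one sulfur. S6 is bonded to two carbons, C2 and C1. C2 is the ring methylene and bears two hydrogens; its other neighbour is C8. C8 and C9 share one ring double bond, C3 and C1 share the other, and the single bond C9-C3 links the two. C8, C3 and C1 bear one hydrogen each, and C9 carries the isobutyl group, the one substituent of the ring. With S6-C2 broken, the ring is open. S6-C1 rises to a double bond, and S6 is now a terminal thiocarbonyl sulfur bonded to C1 alone. C2-C8 rises to a double bond, and C2 is now a terminal methylene. C9-C3 rises to a double bond. C8-C9 and C3-C1 each drop to a single bond. Geometries from B3LYP-D3(BJ)/def2-SVP; on them electronic energies in the gas phase, barriers from the reactant at its lowest located minimum. This step's barrier is 24.0 kcal/mol at B3LYP-D3(BJ)/def2-SVP and 24.2 kcal/mol at B3LYP-D3(BJ)/def2-TZVP: it moves by +0.2 kcal/mol. The moves of 290 steps computed alike in its class have the median +0.3 kcal/mol; eight of ten of those steps lie between +0.1 kcal/mol and +0.7 kcal/mol: this step lies inside that span. The class's median move, +0.3 kcal/mol, is slight, and the allowance is what counts; the B3LYP-D3(BJ)/def2-TZVP barrier of a next step computed alike is estimated from its B3LYP-D3(BJ)/def2-SVP barrier by adding the class's median, and 0.4 kcal/mol is the allowance: in eight of ten cases or more a counted step stayed within the allowance. Left as they are, this step's two barriers are 0.2 kcal/mol apart; adding the median gives 24.3 kcal/mol and leaves 0.1 kcal/mol: within the allowance. This step is one of the 290 steps counted. B3LYP-D3(BJ)/def2-TZVP puts this step's barrier too low: on the same geometries ωB97M-V/def2-TZVP gives 31.6 kcal/mol.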